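`[H]/N=C(\N[NH:2][CH3:5])[N:9](C)N`

The bonds at stake, C5-N9 to be made and C5-N2 to be broken, stand in the reaction `[H]/N=C(\N[NH:2][CH3:5])[N:9](C)N>>[H]/N=C(\N[NH-:2])[N+:9](C)(N)[CH3:5]`. What changes in this step is this: a carbon-nitrogen bond forms and a carbon-nitrogen bond breaks; the class of this step holds steps that start from one molecule, taken from two public data sets and computed anew, that share one pattern of such changes with it. For the class it counts which bonds change and which of them share an atom, nothing else in the molecule; no member has more than 9 non-hydrogen atoms. The reactant is one neutral, open-chain molecule built around one central carbon that carries three nitrogen atoms. The first of these nitrogens is joined to the central carbon by a double bond and bears one hydrogen. The second is joined to it by a single bond, bears one hydrogen, and has a further single bond to N2, which gives the chain a nitrogen-nitrogen link. The third is N9. N2 bears one hydrogen and the methyl carbon C5, whose three hydrogens complete that group. N9 has three single bonds and no hydrogen: one to the central carbon, one to a methyl group and one to an amino group. Between C5 and N9 the drawn path runs through three atoms: N2, the second nitrogen and the central carbon. In this step C5-N2 breaks and C5-N9 forms, and the methyl group C5 changes its nitrogen. New in the product, still one neutral molecule, are two formal charges: N9 has four single bonds, two of them to methyl groups, and a positive charge, and N2 bears one hydrogen and a negative charge. Both barriers count from the minimum at the reactant end of the path, at B3LYP-D3(BJ)/def2-SVP in the gas phase, with geometries and harmonic frequencies of that level; in this class one molecule passes through the saddle point. Zero-point energy is what a molecule's vibrations keep at absolute zero; a barrier takes in its change from starting point to saddle point. This step's barrier goes from 86.6 kcal/mol in electronic energy to 84.0 kcal/mol with zero-point energy: by -2.6 kcal/mol. Four in five of 49 counted steps of the class show a correction from -3.1 kcal/mol to -1.4 kcal/mol, median -2.2 kcal/mol; this step's correction lies inside that range. With 2.2 kcal/mol taken off, the electronic barrier met the barrier with zero-point energy within 0.9 kcal/mol in at least four of five counted steps; the same serves for a further step of the class. 86.6 kcal/mol less 2.2 kcal/mol leaves 84.4 kcal/mol; computed: 84.0 kcal/mol; the gap, 0.4 kcal/mol, lies inside the margin.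

How often such an estimate holds was counted on some computed cases of the class; for further cases it may hold less often.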